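`C[Si](C)(C)[C@H:1]1[C:6](=O)[CH:9]=[C:8]1Cl`

Notes on one small ring, to reread later.

C6-C1 is the bond that has to break in `C[Si](C)(C)[C@H:1]1[C:6](=O)[CH:9]=[C:8]1Cl>>C[Si](C)(C)/[CH:1]=[C:8](\Cl)[CH:9]=[C:6]=O`. No new bond joins atoms that were apart. C6-C9 rises to a double bond, C8-C1 rises to a double bond, and C9-C8 drops to a single bond.

Left side, read atom by atom: a four-membered ring of C1, C6, C9 and C8. C1 carries the trimethylsilyl group and a hydrogen and is drawn as a stereocentre. C6 is the carbonyl carbon, bonded to C1 and C9. C8 carries the chlorine and has its double bond to C9, which carries a hydrogen.

Right side: an open chain. The trimethylsilyl group stays on C1, the chlorine stays on C8, and the oxygen stays on C6. C6 now has just two neighbours, C9 and the oxygen, both doubly bonded. C1 is a doubly bonded carbon here, so its stereocentre is gone. C9 is bonded to C6 and to C8 on both sides of the arrow.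

The step drawn here, read from left to right, is an electrocyclic ring opening of a cyclobutenone to a vinylketene.

What I want from the path: the height of its top, the place of the transition state along the stretch, and how far C6-C1 has come there. Here the level is B3LYP-D3(BJ)/def2-SVP in the gas phase, energies are told in electronic energy and a barrier is measured from the minimum at the reactant end of the path, save where something else is named. By bond order is meant the Wiberg bond order in the IAO basis.

Look at C6-C1, the bond that has to break: the point at 2% of the stretch of the path in which the bonds change has an electronic energy at B3LYP-D3(BJ)/def2-SVP in the gas phase of 9.1 kcal/mol above the minimum at the reactant end of the path, with 1.65 Å for C6-C1 (bond order 0.86).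

At what place in the stretch does C6-C1 reach half of its change? C6-C1 reaches half of its change at 54% of the stretch of the path in which the bonds change.

Where does the transition state lie? 59% of that stretch lies before the transition state.

How high does the path go there? The climb comes out as a barrier of 22.6 kcal/mol at B3LYP-D3(BJ)/def2-SVP in the gas phase, in electronic energy, above the minimum at the reactant end of the path. Beside it stands a barrier of 26.3 kcal/mol at ωB97M-V/def2-TZVP//B3LYP-D3(BJ)/def2-SVP in the gas phase, in electronic energy, above the minimum at the reactant end of the path.

How far has C6-C1 come at the transition state? Early or late is judged here by the bond order: the breaking bond has come 57% of its way at the transition state (early under 40%, late over 60%), which makes it central; the place on the way, in per cent of the stretch, is a second measure. The path runs in one stage.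

Now C6-C1 once more: the point at 98% of the stretch of the path in which the bonds change has an electronic energy at B3LYP-D3(BJ)/def2-SVP in the gas phase of 12.9 kcal/mol above the minimum at the reactant end of the path, with 2.50 Å for C6-C1 (bond order 0.10). The point at 98% of that stretch is not the path's end: its energy stands 14.8 kcal/mol above the minimum at the product end of the path. The calculation gives a -1.9 kcal/mol reaction energy at B3LYP-D3(BJ)/def2-SVP in the gas phase, in electronic energy, between the minima at the two ends of the path.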